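Before any energy, look at what is drawn: `C[C:2](=O)[C:8](C)(C)[C:9](C)(C)[NH2:5]>>C[C:8](C)=[C:9](C)C.C[C:2](=O)[NH2:5]`. C2 is a carbonyl carbon that bears a methyl group and is bonded to C8. C8 bears two methyl groups and is bonded to C9. C9 bears two methyl groups and the amino nitrogen, N5.

What has to change between the two sides? C2-N5 forms, while C8-C2 breaks and C9-N5 breaks. C8-C9 rises to a double bond. In the calculation all of this is one step, and at its saddle point the reacting atoms form a ring of four atoms. That saddle point and the minima on both sides were optimised at B3LYP-D3(BJ)/def2-SVP. The levels B3LYP/def2-SVP and M06-2X/def2-TZVP are single points on those geometries.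

Two questions stay open. How far does the barrier of this step depend on the level used to evaluate it? And what is its value at each level? A careful reader wants the differences first and the values afterwards, but the convention has to be fixed before either. Here, energies are given in electronic energy at B3LYP-D3(BJ)/def2-SVP in the gas phase, unless something else is named, and a barrier is counted from the minimum at the reactant end of the path.

What does the first of the other levels do? Set against B3LYP-D3(BJ)/def2-SVP, B3LYP/def2-SVP//B3LYP-D3(BJ)/def2-SVP moves the barrier, counted from the minimum at the reactant end of the path, by 0.5 kcal/mol, which counts as about the same, both in electronic energy in the gas phase. And the second, which has another functional and another basis set? Set against B3LYP-D3(BJ)/def2-SVP, M06-2X/def2-TZVP//B3LYP-D3(BJ)/def2-SVP raises the barrier, counted from the minimum at the reactant end of the path, by 6.4 kcal/mol, both in electronic energy in the gas phase.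

That leaves the values themselves, level by level: the barrier in electronic energy above the minimum at the reactant end of the path in the gas phase, always with the saddle point and the minima on both sides as optimised at B3LYP-D3(BJ)/def2-SVP, comes to 54.8 kcal/mol at B3LYP-D3(BJ)/def2-SVP, 54.3 kcal/mol at B3LYP/def2-SVP and 61.2 kcal/mol at M06-2X/def2-TZVP.

One more thing has to be checked: how do the two ends of the path compare in energy at each level? The calculation gives a -4.1 kcal/mol reaction energy in electronic energy between the minima at the two ends of the path at B3LYP-D3(BJ)/def2-SVP in the gas phase. Next comes a -7.5 kcal/mol reaction energy in electronic energy between the minima at the two ends of the path at B3LYP/def2-SVP//B3LYP-D3(BJ)/def2-SVP in the gas phase. The third value is a -0.4 kcal/mol reaction energy in electronic energy between the minima at the two ends of the path at M06-2X/def2-TZVP//B3LYP-D3(BJ)/def2-SVP in the gas phase.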